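Start with the neighbours of the moving bond in this molecule: `[F:2][c:5]1[c:7]([cH:4]c(c(c1)Cl)OCC#C)-[n:8]1[n:6]c(c([c:1]1[CH3:3])[N+]([O-])=O)C`

Next to the axis, C5 bears a fluorine, C4 bears a hydrogen, C1 bears a methyl group and N6 is bare. The moving part is N8-C7, the single bond that joins a benzene ring at C7 to a five-membered ring at N8, where N8 and N6 are bonded to each other. Further out, the five-membered ring carries a nitro group on the carbon beside C1 and a second methyl group on the carbon beside N6. The benzene ring carries a propargyl ether on the carbon beside C4 and a chlorine on the carbon after that. No bond forms or breaks: this is a biaryl-type turn through the plane. In the flat form C1 lines up with C4, and N6 with C5. A neural network potential named OrbMol v2 provided the structures and energies.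

The forecaster read the flat form as a contest between contacts. The methyl on C1 pressed against H4 was judged a true steric clash, stiffened by the nitro group beside it, which buttressed the methyl and kept it from leaning away. The N6 lone pair facing the fluorine looked mildly repulsive but not crowded, since the five-membered ring splayed its substituents outward. Conjugation between the rings seemed too weak to compete, so the forecaster pictured a clearly twisted minimum, short of perpendicular, where some overlap still paid and the methyl-to-hydrogen contact had relaxed. The barrier looked modest, with a single true steric contact, angles at C7 and N8 free to open, and a methyl able to rotate a favourable face toward H4. Adding the lone pair against fluorine and the lost relaxation, the forecaster settled on a modest figure.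

Now the calculation, taken along the turn from start to finish. How far does the benzene ring swing against the five-membered ring? The twist about N8-C7 runs from about 55° through 1° at the saddle to about 65°. The guess for the twist at the start, 58°, lay about 3° too wide. The potential aims to copy ωB97M-V in def2-TZVPD. Next come the pairs of atoms that meet along the way, and here it helps to keep the drawing at hand. At the transition state, where C1 meets C4, H3···H4 is down to 1.95 Å. Where N6 passes C5, N6···F2 closes to 2.55 Å in the transition structure. Ask also how C1 and C5 sit across the hinge. At the saddle point the torsion angle C1-N8-C7-C5 comes to 179°. What does the hinge itself do while those neighbours go by? In the form it leaves N8-C7 is 1.42 Å, at the saddle point 1.43 Å, in the form it reaches 1.42 Å. The angle N6-N8-C7 goes from 118° through 117° in the transition state to 119°. The question for anyone planning around this shape is the cost of the passage. Barriers start from the starting form, in gas-phase electronic energy. The turn has to climb a barrier of 10.4 kcal/mol. The path was followed from one starting conformer. On the barrier the forecaster gave 5.5 kcal/mol, which is 4.9 kcal/mol too low. And how do the two ends of the turn compare? End minus start is 0.9 kcal/mol, too little to call one the lower. Only this passage was computed, not the one that brings C1 past C5.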